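The question asks what happens, bond by bond, in `C[Si](C)(C)[C:8]1=[CH:6][CH:11]=[CH:3][CH2:1][CH2:13]1.[CH:5]#[CH:2]>>C[Si](C)(C)[c:8]1[cH:6][cH:11][cH:3][cH:1][cH:13]1.[CH2:5]=[CH2:2]`, and what the step costs.

Partner A is `C[Si](C)(C)[C:8]1=[CH:6][CH:11]=[CH:3][CH2:1][CH2:13]1`, which bears C1, C3, H1, C6, C8, C11, H13 and C13, and partner B is `[CH:5]#[CH:2]`, which bears C2 and C5. The trimethylsilyl group sits on C8, a ring carbon that is bonded to C13 and carries no hydrogen. C13 and C1 are the two methylene carbons of the ring, bonded to each other, and C1 has C3 as its other neighbour. C8, C6, C11 and C3 make up the diene unit of the ring. Partner B offers two carbons, C5 and C2, each bearing one hydrogen and joined by a triple bond.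

As drawn, from left to right, this step is a transfer of two hydrogens from a cyclohexadiene to an alkyne, drawn as one step. H1 has to move from C1 to C5 and H13 from C13 to C2: H1-C5 and H13-C2 form, while H1-C1 and C13-H13 break. The products as drawn are `C[Si](C)(C)[c:8]1[cH:6][cH:11][cH:3][cH:1][cH:13]1`, a benzene ring with the silyl group still on C8, and `C=C`. Do the two hydrogens travel in one event, and where between reactant and product does the saddle point lie?

The optimised transition state, with a single imaginary frequency of 1254i cm-1, has lengths of 1.51 Å for H1-C5 and 1.51 Å for H13-C2 and 1.26 Å for H1-C1 and 1.25 Å for C13-H13 at the transition state. The bonds that are to break start from an H1-C1 distance of 1.11 Å at the reactant end of the path and a C13-H13 distance of 1.10 Å. The new bonds end at an H1-C5 distance of 1.09 Å at the product end of the path and an H13-C2 distance of 1.09 Å.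

Charges are IAO charges and bond orders are Wiberg bond orders in the IAO basis, at B3LYP-D3(BJ)/def2-SVP. How far has each bond come in these terms? The four forming and breaking bonds have made 34% of their change in bond order on average at the transition state, and the saddle point is early. At the transition state, H1-C5, H13-C2, H1-C1 and C13-H13 are about equally far along. Along the path H1-C5 and H13-C2 change together, and along the path C13-H13 and H1-C1 change together. Along the path the bonds change in one stage.

What has the carbon skeleton done by then? Partner B has C5-C2 with a bond order of 2.49 at the transition state, and partner A has C1-C13 with a bond order of 1.11 and C8-C6 with a bond order of 1.69.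

Which partner gives electrons, and does a moving hydrogen carry charge? Partner A has given up 0.11 e of charge at the transition state, and partner B has taken up 0.11 e of charge at the transition state. The frontier orbitals show a gap of 6.8 eV from the HOMO of partner A to the LUMO of partner B at B3LYP-D3(BJ)/def2-SVP and a gap of 7.0 eV from the HOMO of partner B to the LUMO of partner A at B3LYP-D3(BJ)/def2-SVP. H1, the hydrogen leaving C1, has a charge of 0.13 e on H1 at the reactant end of the path and then a charge of 0.14 e on H1 at the transition state.

That leaves the cost of the step: how high is the barrier? What follows is electronic energy at ωB97X-D/def2-TZVP on geometries from B3LYP-D3(BJ)/def2-SVP in the gas phase, with each barrier counted from the complex of the two partners, wherever nothing else is named. The calculation gives a 34.4 kcal/mol barrier in electronic energy above the complex of the two partners at ωB97X-D/def2-TZVP//B3LYP-D3(BJ)/def2-SVP in the gas phase. Does a continuum medium shift this climb? Going from the gas phase to a conductor-like polarizable continuum model of acetonitrile at B3LYP-D3(BJ)/def2-SVP, in electronic energy, raises the barrier, counted from the separated molecules, by 1.1 kcal/mol. Going from the gas phase to a conductor-like polarizable continuum model of toluene at B3LYP-D3(BJ)/def2-SVP, in electronic energy, moves the barrier, counted from the separated molecules, by 0.7 kcal/mol: the two values count as about the same.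

Where does the step end? The path closes with a reaction energy that comes to -50.4 kcal/mol in electronic energy between the minima at the two ends of the path at ωB97X-D/def2-TZVP//B3LYP-D3(BJ)/def2-SVP in the gas phase.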